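The bonds at stake in `CC(C)(C)[S@@:5](=[O:2])[S:7][CH2:6]c1ccc(F)cc1>>CC(C)(C)[S:5][OH:2].Fc1ccc([CH:6]=[S:7])cc1` are three: H6-O2 forms, H6-C6 breaks and S7-S5 breaks. On the left, S5 carries the tert-butyl group, O2 and S7, and S7 is joined to C6, the carbon that bears the fluorophenyl ring and the hydrogen H6. That hydrogen has to pass from C6 to O2. On the right, S5 keeps its tert-butyl group and its oxygen, S5-O2 drops to a single bond, and O2 now carries the former H6. In the second product, C6-S7 rises to a double bond, and the carbon keeps its ring. One molecule on the left has become two on the right. The step drawn here, read from left to right, is a syn elimination of a thiosulfinate over five centres, giving a thiocarbonyl compound and a sulfenic acid. At the saddle point the reacting atoms H6, C6, S7, S5 and O2 form a ring of five atoms.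

This saddle point and the minima on both sides were optimised at B3LYP-D3(BJ)/def2-SVP in the gas phase, and every other level in this discussion is a single point on those same geometries. How high is the barrier to the passage of H6 at the level of the geometry? What becomes of that barrier at B3LYP/6-31G(d), and what at ωB97M-V/def2-TZVP? And what energy lies between the two sides of the step? What follows is electronic energy at B3LYP-D3(BJ)/def2-SVP in the gas phase, with each barrier counted from the reactant at its lowest located minimum, wherever nothing else is named.

Take B3LYP/6-31G(d) first, with the structures left as they stand: from B3LYP-D3(BJ)/def2-SVP to B3LYP/6-31G(d)//B3LYP-D3(BJ)/def2-SVP the barrier, counted from the reactant at its lowest located minimum, rises by 3.6 kcal/mol; both barriers are in electronic energy in the gas phase. The second single point uses ωB97M-V/def2-TZVP on those same structures, and here from B3LYP-D3(BJ)/def2-SVP to ωB97M-V/def2-TZVP//B3LYP-D3(BJ)/def2-SVP the barrier, counted from the reactant at its lowest located minimum, rises by 10.2 kcal/mol; both barriers are in electronic energy in the gas phase.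

These are differences, and the barriers themselves come next. For the passage of H6 from C6 to O2, with S7-S5 breaking in the same step, keeping the structures of the saddle point and of the minima on both sides as B3LYP-D3(BJ)/def2-SVP gave them, the barrier in electronic energy above the reactant at its lowest located minimum in the gas phase is 14.9 kcal/mol at B3LYP-D3(BJ)/def2-SVP, 18.5 kcal/mol at B3LYP/6-31G(d) and 25.1 kcal/mol at ωB97M-V/def2-TZVP.

The other end of the path is the pair of molecules `CC(C)(C)SO` and `Fc1ccc(C=S)cc1`. Between `CC(C)(C)[S@@](=O)SCc1ccc(F)cc1` and that pair stands a reaction energy of 13.4 kcal/mol in electronic energy between the separate, relaxed molecules of the two sides at B3LYP-D3(BJ)/def2-SVP in the gas phase. A single point on the same minima gives a reaction energy of 5.9 kcal/mol in electronic energy between the separate, relaxed molecules of the two sides at B3LYP/6-31G(d)//B3LYP-D3(BJ)/def2-SVP in the gas phase. The remaining single point on those minima gives a reaction energy of 17.9 kcal/mol in electronic energy between the separate, relaxed molecules of the two sides at ωB97M-V/def2-TZVP//B3LYP-D3(BJ)/def2-SVP in the gas phase.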